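Exam question: how high is the barrier of the step `c1ccc(C[C@@H:5]2[CH:4]=[N:6][CH2:7]2)cc1>>c1ccc(C/[CH:5]=[CH:4]/[N:6]=[CH2:7])cc1` at each of five levels of theory, and how far do those levels stand from one another?

The bond C5-C7 has to break, and no bond forms between atoms that were apart. C5-C4 rises to a double bond. N6-C7 rises to a double bond. C4-N6 drops to a single bond. The reactant `[CH:4]1=[N:6][CH2:7][C@@H:5]1Cc1ccccc1` is drawn as a four-membered ring of C4, N6, C7 and C5, with the ring's one double bond between C4 and N6 and a benzyl group on C5. The product `[CH2:7]=[N:6]/[CH:4]=[CH:5]/Cc1ccccc1` is an open chain. The benzyl group stays on C5, C4 links C5 to N6, and C7 closes the chain as a methylene end. The step drawn here, read from left to right, is a four-electron ring opening of a 1-azetine.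

The saddle point of this step and the minima on both sides were optimised at B3LYP-D3(BJ)/def2-SVP, and every other level here is a single point on those geometries. Three things are open. How high is the barrier at the geometry's own level and at each of the others? What reaction energy does each level assign to the step? By how much does each other level differ from the geometry's own level?

What follows is electronic energy at B3LYP-D3(BJ)/def2-SVP in the gas phase wherever nothing else is named, with each barrier counted from the reactant at its lowest located minimum. The step has a barrier in electronic energy above the reactant at its lowest located minimum at B3LYP-D3(BJ)/def2-SVP in the gas phase that comes to 33.3 kcal/mol. A second functional on the same basis set gives a barrier in electronic energy above the reactant at its lowest located minimum at PBE0-D3(BJ)/def2-SVP//B3LYP-D3(BJ)/def2-SVP in the gas phase that comes to 36.3 kcal/mol. A third functional on that basis set comes with a barrier in electronic energy above the reactant at its lowest located minimum at ωB97X-D/def2-SVP//B3LYP-D3(BJ)/def2-SVP in the gas phase that comes to 38.5 kcal/mol. With this third functional, another basis set carries a barrier in electronic energy above the reactant at its lowest located minimum at ωB97X-D/def2-TZVP//B3LYP-D3(BJ)/def2-SVP in the gas phase that comes to 37.2 kcal/mol. One further basis set for it carries a barrier in electronic energy above the reactant at its lowest located minimum at ωB97X-D/6-311+G(d,p)//B3LYP-D3(BJ)/def2-SVP in the gas phase that comes to 37.5 kcal/mol.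

Now the reaction energies, in the same order of levels. The geometry's own level assigns a reaction energy in electronic energy between the separate, relaxed molecules of the two sides at B3LYP-D3(BJ)/def2-SVP in the gas phase that comes to -9.5 kcal/mol. The second functional assigns a reaction energy in electronic energy between the separate, relaxed molecules of the two sides at PBE0-D3(BJ)/def2-SVP//B3LYP-D3(BJ)/def2-SVP in the gas phase that comes to -4.1 kcal/mol. The third functional assigns a reaction energy in electronic energy between the separate, relaxed molecules of the two sides at ωB97X-D/def2-SVP//B3LYP-D3(BJ)/def2-SVP in the gas phase that comes to -3.4 kcal/mol. Its other two basis sets carry a reaction energy in electronic energy between the separate, relaxed molecules of the two sides at ωB97X-D/def2-TZVP//B3LYP-D3(BJ)/def2-SVP in the gas phase that comes to -4.4 kcal/mol and a reaction energy in electronic energy between the separate, relaxed molecules of the two sides at ωB97X-D/6-311+G(d,p)//B3LYP-D3(BJ)/def2-SVP in the gas phase that comes to -3.8 kcal/mol.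

What remains is the difference of each level from the geometry's own level, again in that order. For the second functional, going from B3LYP-D3(BJ)/def2-SVP to PBE0-D3(BJ)/def2-SVP//B3LYP-D3(BJ)/def2-SVP, in electronic energy in the gas phase, raises the barrier, counted from the reactant at its lowest located minimum, by 3.0 kcal/mol. For the third functional, going from B3LYP-D3(BJ)/def2-SVP to ωB97X-D/def2-SVP//B3LYP-D3(BJ)/def2-SVP, in electronic energy in the gas phase, raises the barrier, counted from the reactant at its lowest located minimum, by 5.2 kcal/mol. With its next basis set, going from B3LYP-D3(BJ)/def2-SVP to ωB97X-D/def2-TZVP//B3LYP-D3(BJ)/def2-SVP, in electronic energy in the gas phase, raises the barrier, counted from the reactant at its lowest located minimum, by 4.0 kcal/mol. With the remaining basis set, going from B3LYP-D3(BJ)/def2-SVP to ωB97X-D/6-311+G(d,p)//B3LYP-D3(BJ)/def2-SVP, in electronic energy in the gas phase, raises the barrier, counted from the reactant at its lowest located minimum, by 4.2 kcal/mol.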